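`CO[C@@H:7]1[C:8](=O)[CH:3]=[C:2]1c1ccc(Cl)cc1`

What does exchanging the group on C2 do to the ring opening of this four-membered ketone?

The single change is the group on C2: one member carries a 4-chlorophenyl group there, the other a tert-butoxy group, bonded to C2 through its oxygen. The 4-chlorophenyl member is `CO[C@@H:7]1[C:8](=O)[CH:3]=[C:2]1c1ccc(Cl)cc1` and the tert-butoxy member is `CO[C@H:7]1[C:8](=O)[CH:3]=[C:2]1OC(C)(C)C`. Both keep the methoxy group on C7 and the carbonyl group at C8. The ring consists of C7, C8, C3 and C2, with a double bond between C3 and C2.

The step, drawn for the 4-chlorophenyl member, is `CO[C@@H:7]1[C:8](=O)[CH:3]=[C:2]1c1ccc(Cl)cc1>>CO/[CH:7]=[C:2](/c1ccc(Cl)cc1)[CH:3]=[C:8]=O`. C8-C7 breaks, C8-C3 rises to a double bond, C2-C7 rises to a double bond and C3-C2 drops to a single bond. C8 ends up double-bonded to both C3 and its oxygen. C2 takes part in two of these changes, and it is bonded to C7, one end of the breaking bond. The varied group therefore sits directly on a reacting atom.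

What does this group do to the barrier? How stretched is C8-C7 at each transition state, what charges sit on its two carbons, and where does each step end?

For the energies, unless something else is named, an energy here is an electronic energy at ωB97M-V/def2-TZVP on geometries from B3LYP-D3(BJ)/def2-SVP in the gas phase, and a barrier is counted from the reactant at its lowest located minimum. The calculation gives a barrier for the 4-chlorophenyl member of 37.3 kcal/mol in electronic energy above the reactant at its lowest located minimum at ωB97M-V/def2-TZVP//B3LYP-D3(BJ)/def2-SVP in the gas phase. The tert-butoxy member comes to a barrier for the tert-butoxy member of 36.3 kcal/mol in electronic energy above the reactant at its lowest located minimum at ωB97M-V/def2-TZVP//B3LYP-D3(BJ)/def2-SVP in the gas phase. Set side by side, the barrier in electronic energy above the reactant at its lowest located minimum at ωB97M-V/def2-TZVP//B3LYP-D3(BJ)/def2-SVP in the gas phase of the tert-butoxy member lies 1.1 kcal/mol below that of the 4-chlorophenyl member.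

For the transition states, the charges are IAO charges and the bond orders are of Wiberg's kind, in the IAO basis, at B3LYP-D3(BJ)/def2-SVP. The bond to ask about is C8-C7, the one that breaks. In the optimised structures, C8-C7 at the transition state of the tert-butoxy member, 2.15 Å, is longer than that bond at the transition state of the 4-chlorophenyl member, 2.11 Å. Along the path, the transition state of the 4-chlorophenyl member is central, and the transition state of the tert-butoxy member is late.

Which charges sit on the two carbons of that bond? C7 is the end bonded to C2. At that end, the charge on C7 at the transition state of the tert-butoxy member, -0.07 e, is more negative than that at the transition state of the 4-chlorophenyl member, -0.01 e. At the carbonyl end, the charge on C8 at the transition state of the 4-chlorophenyl member, 0.37 e, is more negative than that at the transition state of the tert-butoxy member, 0.41 e.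

Where does each step end? In the calculation, the reaction energy in electronic energy between the separate, relaxed molecules of the two sides at ωB97M-V/def2-TZVP//B3LYP-D3(BJ)/def2-SVP in the gas phase for the tert-butoxy member, 6.2 kcal/mol, is higher than that for the 4-chlorophenyl member, -1.1 kcal/mol.

Does the difference between the two barriers hang on the method of calculation? Finally, the barrier in electronic energy above the reactant at its lowest located minimum at B3LYP-D3(BJ)/def2-SVP in the gas phase for the 4-chlorophenyl member, 33.2 kcal/mol, is lower than that for the tert-butoxy member, 34.5 kcal/mol.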